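`C[C@@H]1[C@@H](C(F)(F)F)[C@:3]2(C)[N:4]=[N:9][C@H:8]1[N:1]=[N:5]2>>C[C@@H]1[C@@H](C(F)(F)F)[C:3](C)=[N:4][N:9]=[CH:8]1.[N:1]#[N:5]`

`C[C@H]1[C@H]([N+](=O)[O-])[C@@:3]2(C)[N:4]=[N:9][C@@H:8]1[N:1]=[N:5]2>>C[C@H]1[C@H]([N+](=O)[O-])[C:3](C)=[N:4][N:9]=[CH:8]1.[N:1]#[N:5]`

Each of the two reactions drawn here, read from left to right, is a retro-Diels-Alder loss of dinitrogen from the bridged adduct of an azine and an alkene or allene.

In the trifluoromethyl member and the nitro member alike, the reactant is a bicyclic molecule whose bridgehead atoms C3 and C8 are linked by three two-atom bridges. One bridge is the nitrogen pair N4 and N9, joined by a double bond; a second is the nitrogen pair N1 and N5, also joined by a double bond; the third is a pair of ring carbons, each bearing one hydrogen. C3 carries a methyl group, and C8 carries a hydrogen. In both members C3-N5 and N1-C8 break. N5-N1 rises to a triple bond, C3-N4 and C8-N9 each rise to a double bond, and N9-N4 drops to a single bond. The bridge carbon bonded to C8 bears a methyl group in both members. The one changed group stands on the bridge carbon bonded to C3: a trifluoromethyl group in the trifluoromethyl member, a nitro group in the nitro member. It therefore sits next to an atom that loses a bond, and its own ring carbon keeps all its bonds. Each reaction gives dinitrogen, made up of N1 and N5, and a six-membered ring of C3, N4, N9, C8 and the two bridge carbons, with all substituents in place.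

The geometries come from B3LYP-D3(BJ)/def2-SVP for both levels; two barriers that lie 1.0 kcal/mol or less apart count as too close to call; for either member a barrier is the height above the reactant at its lowest located minimum; the kind of energy and the medium stay the same throughout: electronic energy, in the gas phase. At B3LYP/def2-SVP one finds a barrier of 9.5 kcal/mol for the trifluoromethyl member and of 8.5 kcal/mol for the nitro member, a gap of 1.0 kcal/mol: too close to call. The barriers at B3LYP-D3(BJ)/def2-SVP are 9.8 kcal/mol for the trifluoromethyl member and 8.7 kcal/mol for the nitro member: the two lie 1.1 kcal/mol apart, and the nitro member has the lower barrier. Between B3LYP/def2-SVP and B3LYP-D3(BJ)/def2-SVP the two barriers move by +0.3 kcal/mol (the trifluoromethyl member) and +0.2 kcal/mol (the nitro member): the gap (the nitro member's barrier less the trifluoromethyl member's) goes from -1.0 kcal/mol to -1.1 kcal/mol and so moves by 0.1 kcal/mol. Over 416 counted pairs, made of 385 reactions of this class, the same change of level moves a barrier by 0.3 kcal/mol in the median and a pair's gap by 0.1 kcal/mol, sizes without sign; eight of ten gaps move by 0.3 kcal/mol or less; of the 70 pairs with a called gap at B3LYP/def2-SVP the order is the same at B3LYP-D3(BJ)/def2-SVP for 51, the other way round for none and too close to call for 19; this pair is one of those counted. With a further pair of the class in view, take the gap at B3LYP/def2-SVP as the estimate of the gap at B3LYP-D3(BJ)/def2-SVP, usually to within 0.3 kcal/mol; the barriers themselves move at least twice as far: 0.3 kcal/mol in the median against 0.1 kcal/mol; these numbers are on the change of level alone, not on how true either level is. Worked on this pair: a move of 0.1 kcal/mol, within the allowance of 0.3 kcal/mol; and an order that cannot be called at B3LYP/def2-SVP is called at B3LYP-D3(BJ)/def2-SVP: the lower barrier is the nitro member's.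

How often such an estimate holds was counted on some computed cases of the class; for further cases it may hold less often.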